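`COC(=O)[C:5](C#N)=[N+:9]=[N-:2].CS[CH:4]=[CH2:6]`

Let us start with the ring in which everything happens. Five atoms make it up: C5, N9 and N2 from one molecule, C4 and C6 from the other. The three-atom partner is `COC(=O)[C:5](C#N)=[N+:9]=[N-:2]`. In it C5 carries a methyl ester group and a cyano group, N9 bears the formal positive charge, and the terminal N2 bears the negative one. The two-atom partner is `CS[CH:4]=[CH2:6]`, a vinyl sulfide in which C4 holds the methylthio group and C6 is the methylene end. What do they make? The product is `COC(=O)[C@@:5]1(C#N)[N:9]=[N:2][C@@H:4](SC)[CH2:6]1`, a five-membered ring with a nitrogen-nitrogen double bond in it.

Now read the bonds off the drawings. Two bonds form: C5-C6 is a new bond between the substituted carbon and the methylene end, and N2-C4 is a new bond between the terminal nitrogen and the sulfur-bearing carbon. C5-N9 drops to a single bond, and C6-C4 drops to a single bond as well. No bond is broken outright, so the whole event is a ring closure across two ends.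

That leaves you with questions. How high is the climb? Where on the path does the transition state lie? And how do the two new bonds share the path between them? We walk from the reactant end to the product end and pick up the answers as they come.

Two conventions are needed for the walk. On energies, energies are given in electronic energy at B3LYP-D3(BJ)/def2-SVP in the gas phase, unless something else is named, and a barrier is counted from the complex of the two partners. On bonding, by bond order is meant the Wiberg bond order in the IAO basis, by charge the IAO charge.

Look at the reactant end, and keep your eye on the two gaps that have to close, the carbon-carbon one and the nitrogen-carbon one. In the calculation, at 2% of the stretch of the path in which the bonds change the electronic energy at B3LYP-D3(BJ)/def2-SVP in the gas phase is 11.9 kcal/mol above the complex of the two partners, with C5-C6 at 2.60 Å (bond order 0.05), N2-C4 at 2.52 Å (0.06).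

Where is the top? The computed path says that the transition state comes at 42% of the stretch of the path in which the bonds change. How is that position to be judged? The verdict is this: judged by how far the bond changes have come, the transition state is early. The height of the top comes out as a 24.7 kcal/mol barrier in electronic energy above the complex of the two partners at B3LYP-D3(BJ)/def2-SVP in the gas phase. On the same geometries, the second method yields a 27.8 kcal/mol barrier in electronic energy above the complex of the two partners at ωB97M-V/def2-TZVP//B3LYP-D3(BJ)/def2-SVP in the gas phase.

Now move on past the top and watch the same two gaps again, this time asking what each new contact has become. Here at 49% of the stretch of the path in which the bonds change the electronic energy at B3LYP-D3(BJ)/def2-SVP in the gas phase is 24.0 kcal/mol above the complex of the two partners, with C5-C6 at 2.10 Å (bond order 0.49), N2-C4 at 2.06 Å (0.46).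

You can put a marker on each new bond separately. For the carbon-carbon contact, C5-C6 is half changed at 49% of the stretch of the path in which the bonds change. For the nitrogen-carbon contact, N2-C4 is half changed at 51% of that stretch.

And does the path show any division into parts? On this the result is plain: along the path the bonds change in one stage.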